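Seeing `c1c(C#Cc2cc(cc(c2)F)C)c[n:5]cc1OC[C@@H]1CCN1.C[CH2:2][Br:4]>>c1(C#Cc2cc(F)cc(C)c2)cc(OC[C@@H]2CCN2)c[n+:5](c1)[CH2:2]C.[Br-:4]`, the forecaster reasoned that two neutral molecules would have to become an ion pair. The step is an SN2 attack on an alkyl halide by the ring nitrogen of a pyridine-type ring. The substrate is a pyridine-type ring with N5 as its ring nitrogen, an alkynyl arm to a fluorinated, methylated benzene ring, and an ether arm to a four-membered ring holding a second nitrogen. The bromoethane bears Br4 on its methylene carbon C2. N5-C2 forms and C2-Br4 breaks.

The forecaster expected the growing charge separation to weigh on the barrier, with help only from attraction within the ion pair and from the polarisable aromatic system. The methyl group on C2 should add to the barrier. The alkynyl group and the ether oxygen should slightly weaken N5 as a nucleophile through inductive withdrawal. The forecaster thought the large aryl alkyne would offset part of this by spreading positive charge. The forecaster judged that no flanking substituents would hinder approach to N5. The forecaster thought the nitrogen-hydrogen group of the four-membered ring too distant from the reaction centre to matter much. Joining two molecules into one should cost further free energy on top of the electronic barrier, through lost translational and rotational entropy. For the geometry, the forecaster reasoned that bromide must carry much of the charge before the energy turns over, so C2-Br4 should be strongly stretched at the saddle point. N5-C2 should already be fairly short at the transition state.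

Barriers count from the separated molecules, as gas-phase free energy (298 K, 1 atm, low modes treated after Grimme), save where noted. The origin of the energies and geometries is OrbMol v2, a neural network potential. For this step the calculation returns a barrier that comes to 42.1 kcal/mol. The blind forecast of 35.0 kcal/mol for the barrier came out 7.1 kcal/mol too low. The barrier is that of a single starting conformer.

Bond orders (Wiberg) and charges stem from GFN2-xTB. The transition state carries an N5-C2 bond order of 0.38 in the transition state and a C2-Br4 bond order of 0.50. Around C2 the computed saddle point has an angle N5-C2-Br4 of 164° at the transition state. On the bromine side the reactants have C2-Br4 at 1.96 Å at the path's start, and the saddle point has C2-Br4 at 2.54 Å at the saddle. The guess of 2.50 Å for C2-Br4 lay 0.04 Å too short. On the nitrogen side the product has N5-C2 of length 1.49 Å in the path's last minimum, and the saddle point has N5-C2 at 1.92 Å in the transition structure. The guess of 2.05 Å for N5-C2 lay 0.13 Å too long. The potential was built to copy ωB97M-V in def2-TZVPD.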